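Student: In the reaction `[CH-:6]=[NH2+:8].CNC(C)[CH2:7]C>>CNC(C)[CH:7](C)[CH2:6][NH2:8]`, which bonds change, and what does the path from one side to the other look like?

Tutor: Let us start with the bonds that have to be made and broken. Two bonds form, C6-H7 and C7-C6, and one breaks, C7-H7. Alongside these, C6-N8 drops to a single bond.

Now read the partners as drawn. In `[CH-:6]=[NH2+:8]` there are two heavy atoms joined by a double bond: C6, which carries one hydrogen and the formal negative charge, and N8, which carries two hydrogens and the formal positive charge. In `CNC(C)[CH2:7]C` the atom C7 is a chain carbon bonded to a methyl group, to the hydrogen H7, to a second hydrogen and to a neighbouring carbon. That neighbouring carbon bears a methyl group and the methylamino group. In `CNC(C)[CH:7](C)[CH2:6][NH2:8]` the atom C6 is bonded to C7, to N8 and to two hydrogens, one of which is the former H7, while N8 is now an amino group with two hydrogens. So C7 and the former H7 are both attached to C6 in the drawn structure. In the calculation, C6, C7 and H7 form a ring of three atoms at the transition state, and C6-N8 lies outside that ring.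

Some things are still open. Where along the path does the transition state lie? How high is the barrier? Do the bonds C6-H7, C7-C6 and C7-H7 change together or one after the other?

We need two conventions for the numbers. Unless something else is named, an energy here is an electronic energy at B3LYP-D3(BJ)/def2-SVP in the gas phase, and a barrier is counted from the complex of the two partners. By bond order is meant the Wiberg bond order in the IAO basis, by charge the IAO charge.

Now follow the path from the reactant end. Look at H7 and its two carbon neighbours, and at the distance between C6 and C7. In the calculation, at 49% of the stretch of the path in which the bonds change the electronic energy at B3LYP-D3(BJ)/def2-SVP in the gas phase is 20.9 kcal/mol above the complex of the two partners, with C6-H7 at 1.39 Å (bond order 0.34), C7-C6 at 2.41 Å (0.26), C7-H7 at 1.18 Å (0.60).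

The next place to look is the top of the climb, the transition state. The transition state comes at 58% of the stretch of the path in which the bonds change, and judged by how far the bond changes have come, the transition state is late. How high is that top? The calculation gives a barrier of 26.1 kcal/mol in electronic energy above the complex of the two partners at B3LYP-D3(BJ)/def2-SVP in the gas phase. Beside it stands a barrier of 32.9 kcal/mol in electronic energy above the complex of the two partners at ωB97M-V/def2-TZVP//B3LYP-D3(BJ)/def2-SVP in the gas phase.

Now put the question of sequence to each of the three bonds. C6-H7 reaches half of its change at 53% of the stretch of the path in which the bonds change, C7-H7 reaches half of its change at 53% of that stretch, and C7-C6 reaches half of its change at 59% of that stretch. What about the transition state itself? There, at the transition state, C6-H7 is further along than C7-C6, and C7-H7 is further along than C7-C6 at the transition state. How many stages does the path have? In the calculation, the path has a single stage.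

The last point to look at lies on the far side of the transition state, and the same three atoms are the ones to watch. Here, at 99% of the stretch of the path in which the bonds change the electronic energy at B3LYP-D3(BJ)/def2-SVP in the gas phase is 18.1 kcal/mol below the complex of the two partners, with C6-H7 at 1.10 Å (bond order 0.96), C7-C6 at 2.05 Å (0.81), C7-H7 at 2.50 Å (0.00). The point at 99% of that stretch is not the path's end: its energy stands 30.2 kcal/mol above the minimum at the product end of the path. The computed step has a reaction energy of -48.3 kcal/mol in electronic energy between the minima at the two ends of the path at B3LYP-D3(BJ)/def2-SVP in the gas phase.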